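Given `Cc1cc(-c2cccc(C#N)c2)c[c:3]([N:9]=[N+:4]=[N-:5])[n:8]1>>Cc1cc(-c2cccc(C#N)c2)c[c:3]2[n:9][n:4][n:5][n:8]12`, the forecaster pictured the terminal nitrogen N5 of the azide swinging toward the ring nitrogen N8 to form a new bond. As drawn, from left to right, this step is an azide-tetrazole ring closure. What can be read from the drawing alone? The chain N9, N4, N5 hangs on C3, and C3 is bonded to N8 in the six-membered ring. That ring also bears a methyl group on the other carbon next to N8 and a cyanophenyl group on the carbon opposite N8. In the product, a five-membered ring is fused to the six-membered one.

Three things have to be known: how high the climb is, how long the new bond is at the top, and where along the path the top lies. The forecaster reasoned that the closure breaks no bond outright and that C3 already holds the azide near N8, so it expected a climb that ordinary temperatures could manage. It reasoned that the methyl group would make N8 a better donor and lower the barrier slightly. The cyano group should work the other way by pulling density out of the ring. The forecaster concluded that these two effects would roughly cancel. The entropy of freezing the azide rotation should add to the electronic barrier. For the new bond, the forecaster reasoned that electronic reorganisation would trail the approach of the two nitrogens, so the bond should still be long at the transition state. The forecaster concluded that the transition state would be central, about midway along the path.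

How high, then, is the climb? The terms have to be fixed for that question: unless the sentence names something else, read every energy as free energy (harmonic, 1 atm) at ωB97M-V/def2-TZVP on geometries from B3LYP-D3(BJ)/def2-SVP in the gas phase and every barrier as measured from the reactant at its lowest located minimum. The calculation finds a barrier that comes to 20.4 kcal/mol in free energy (harmonic, 1 atm) above the reactant at its lowest located minimum at ωB97M-V/def2-TZVP//B3LYP-D3(BJ)/def2-SVP in the gas phase. The blind forecast of 22.0 kcal/mol for the barrier in free energy (harmonic, 1 atm) above the reactant at its lowest located minimum at ωB97M-V/def2-TZVP//B3LYP-D3(BJ)/def2-SVP in the gas phase was 1.6 kcal/mol too high, which counts as a hit.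

What lies at the far end? The closure comes with a -2.5 kcal/mol reaction energy in free energy (harmonic, 1 atm) between the reactant and the product, each at its lowest located minimum at ωB97M-V/def2-TZVP//B3LYP-D3(BJ)/def2-SVP in the gas phase. Between the two ends, the path has a single stage.

Now the new bond, whose yardstick is the finished ring, with an N8-N5 distance of 1.35 Å at the product end of the path. The optimised saddle point has an N8-N5 distance of 1.99 Å at the transition state. The forecast of 1.95 Å for N8-N5 was 0.04 Å too short, which counts as a hit.

Now the bonding itself. Here bond orders are Wiberg bond orders in the IAO basis and charges are IAO charges, at B3LYP-D3(BJ)/def2-SVP. What happens to the two atoms that meet? The ring nitrogen shows -0.33 e on N8 at the reactant end of the path and -0.20 e on N8 at the transition state. Its partner shows -0.13 e on N5 at the reactant end of the path and -0.08 e on N5 at the transition state. The bonds of the new ring appear as N8-N5 with a bond order of 0.44, alongside C3-N9 with a bond order of 1.17 and N4-N5 with a bond order of 2.10. Where on the path does that put the top? N8-N5 has made 36% of its change in bond order. The blind forecast that the transition state would be central does not hold: this is an early transition state.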